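I start with what is drawn. The dipole is `[N-:2]=[N+:6]=[O:8]`, three atoms in a row, N2, N6, O8. The alkene is `CC(=O)OC[CH:3]=[C:9](C)C`. C9 carries two methyl groups. C3 carries one hydrogen and the methylene that leads to the acetate. The product is `CC(=O)OC[C@@H:3]1[O:8][N:6]=[N:2][C:9]1(C)C`, a ring of five atoms. O8-C3 forms. N2-C9 forms. C3-C9 drops to a single bond, and so does N6-O8.

Before any number, the view from the structures alone. The forecaster reasoned that the linear dipole must bend on the way to the ring and that its frontier orbitals pair poorly with those of an ordinary alkene. It reasoned that the two methyl groups would make the alkene richer in electrons, and that their bulk should take back part of that help. The acetate was thought to be a remote, mild inductive influence. For the reaction energy, the forecaster argued that two sigma bonds replacing two pi bonds should pay. It expected the lost stabilisation of the dipole and a weak ring bond between nitrogen and oxygen to take back part of the gain.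

Now I need a convention: barriers are counted from the separated molecules; unless something else is named they are given in electronic energy, in the gas phase, at ωB97M-V/def2-TZVP//B3LYP-D3(BJ)/def2-SVP. On that footing the saddle point has a barrier of 30.2 kcal/mol in electronic energy above the separated molecules at ωB97M-V/def2-TZVP//B3LYP-D3(BJ)/def2-SVP in the gas phase. The blind forecast of 29.0 kcal/mol for the barrier in electronic energy above the separated molecules at ωB97M-V/def2-TZVP//B3LYP-D3(BJ)/def2-SVP in the gas phase lies 1.2 kcal/mol under the calculated value and counts as a hit. As for the product side, the blind forecast of -12.0 kcal/mol for the reaction energy in electronic energy between the separate, relaxed molecules of the two sides at ωB97M-V/def2-TZVP//B3LYP-D3(BJ)/def2-SVP in the gas phase lies 1.2 kcal/mol over the calculated value and counts as a hit.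

Next, the kind of energy. Zero-point energy is the vibrational energy that a molecule keeps even in its ground vibrational state. I add it: going from electronic energy to electronic energy with zero-point energy at B3LYP-D3(BJ)/def2-SVP in the gas phase moves the barrier, counted from the separated molecules, by 0.7 kcal/mol, which counts as about the same. Enthalpy comes next: going from electronic energy to enthalpy at B3LYP-D3(BJ)/def2-SVP in the gas phase moves the barrier, counted from the separated molecules, by 0.1 kcal/mol, which counts as about the same. Then free energy, where the calculation finds a barrier of 42.3 kcal/mol in free energy (harmonic, 1 atm) above the separated molecules at ωB97M-V/def2-TZVP//B3LYP-D3(BJ)/def2-SVP in the gas phase. I treat the low modes after Grimme and change the standard state, and I arrive at a barrier of 40.6 kcal/mol in free energy (low modes after Grimme, 1 M) above the separated molecules at ωB97M-V/def2-TZVP//B3LYP-D3(BJ)/def2-SVP in the gas phase.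

Last, the starting point of the count. The two partners form a complex, and from it the climb comes out as a barrier of 35.4 kcal/mol in electronic energy above the complex of the two partners at ωB97M-V/def2-TZVP//B3LYP-D3(BJ)/def2-SVP in the gas phase.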